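Which bonds have to be made, and which broken, in `[CH2:2]=[S+:4][O-:5].c1cncc([C:9]#[CH:6])c1>>c1cncc([C:9]2=[CH:6][O:5][S:4][CH2:2]2)c1`? C2-C9 and O5-C6 are the two that form. Nothing is lost outright: C2-S4 drops to a single bond, and C9-C6, a triple bond in the alkyne, stands as a double bond in the product. As drawn, from left to right, this step is a 1,3-dipolar cycloaddition of a sulfine (a thiocarbonyl oxide) to an alkyne. What has to be known about the atoms? C2 is the methylene end of the sulfine and O5 is its other end, with the formal negative charge. S4 lies between them and has the formal positive charge. C9 bears the pyridine ring, and C6 is the terminal carbon of the alkyne.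

At the saddle point the reacting atoms form a ring of five atoms. That saddle point and the minima on both sides were optimised at B3LYP-D3(BJ)/def2-SVP, and every other level named here is a single point on those geometries. How high is the barrier? What is the reaction energy? And how far does each number differ from level to level? What follows is electronic energy at B3LYP-D3(BJ)/def2-SVP in the gas phase wherever nothing else is named, with each barrier counted from the separated molecules. The calculation finds a 13.5 kcal/mol barrier in electronic energy above the separated molecules at B3LYP-D3(BJ)/def2-SVP in the gas phase for this pair. For the two ends of the path it has a reaction energy of -65.5 kcal/mol in electronic energy between the separate, relaxed molecules of the two sides at B3LYP-D3(BJ)/def2-SVP in the gas phase.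

Changing one thing at a time, take the basis set next: what does B3LYP-D3(BJ)/6-31G(d) give? A single point there yields a 13.4 kcal/mol barrier in electronic energy above the separated molecules at B3LYP-D3(BJ)/6-31G(d)//B3LYP-D3(BJ)/def2-SVP in the gas phase. The two ends of the path come with a reaction energy of -64.5 kcal/mol in electronic energy between the separate, relaxed molecules of the two sides at B3LYP-D3(BJ)/6-31G(d)//B3LYP-D3(BJ)/def2-SVP in the gas phase. Going from B3LYP-D3(BJ)/def2-SVP to B3LYP-D3(BJ)/6-31G(d)//B3LYP-D3(BJ)/def2-SVP, in electronic energy in the gas phase, moves the barrier, counted from the separated molecules, by 0.1 kcal/mol, which counts as about the same.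

Now functional and basis set both change: what does PBE0-D3(BJ)/def2-TZVP give for the same saddle point? This single point returns a 19.7 kcal/mol barrier in electronic energy above the separated molecules at PBE0-D3(BJ)/def2-TZVP//B3LYP-D3(BJ)/def2-SVP in the gas phase. The two ends of the path carry a reaction energy of -55.5 kcal/mol in electronic energy between the separate, relaxed molecules of the two sides at PBE0-D3(BJ)/def2-TZVP//B3LYP-D3(BJ)/def2-SVP in the gas phase. Going from B3LYP-D3(BJ)/def2-SVP to PBE0-D3(BJ)/def2-TZVP//B3LYP-D3(BJ)/def2-SVP, in electronic energy in the gas phase, raises the barrier, counted from the separated molecules, by 6.2 kcal/mol. Outside that comparison, ωB97M-V/def2-TZVP, which benchmarks usually find more accurate, gives this step a barrier of 23.9 kcal/mol and a reaction energy of -51.3 kcal/mol on the same geometries.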